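One swap only: the ring on the aldehyde's side chain is a 2-furyl group in one member and a 4-pyridyl group in the other. The 2-furyl reaction as drawn is `C[C:2]([CH:7]=[CH2:6])=[CH2:4].c1coc(C[CH:9]=[O:8])c1>>C[C:2]1=[CH:7][CH2:6][O:8][C@H:9](Cc2ccco2)[CH2:4]1`. The 4-pyridyl reaction starts from the same diene, with `[O:8]=[CH:9]Cc1ccncc1` as the aldehyde. Reading the drawing: C9 is the carbonyl carbon and O8 its oxygen. C4-C9 forms and C6-O8 forms, closing a six-membered ring through C2, C4, C9, O8, C6 and C7. C9-O8, C2-C4 and C6-C7 drop to single bonds, and C2-C7 rises to a double bond.

Where is the swap? The ring hangs on the methylene carbon attached to C9. That methylene gains no bond, and neither does any atom of the ring. The change sits further off, one carbon removed from the reacting atoms. Does a group this remote reach the barrier at all? Does it reach the new bonds at the transition state?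

A note for later: here the level is ωB97M-V/def2-TZVP//B3LYP-D3(BJ)/def2-SVP in the gas phase, energies are told in electronic energy and a barrier is measured from the separated molecules, save where something else is named. On the barrier, from the 2-furyl member to the 4-pyridyl member the barrier in electronic energy above the separated molecules at ωB97M-V/def2-TZVP//B3LYP-D3(BJ)/def2-SVP in the gas phase goes up by 1.2 kcal/mol, from 22.8 kcal/mol to 24.0 kcal/mol.

Now the saddle point of each member, an endo one with six reacting atoms in its ring in both cases. For the bonds, bond orders are Wiberg bond orders in the IAO basis, at B3LYP-D3(BJ)/def2-SVP. C4-C9 is the new bond at the carbon carrying the swapped side chain, making it the one to ask about here. Then comes C6-O8, at the oxygen of that same carbonyl. How far has each come in each member, and how evenly do they change? The two members are about the same in the mean share of their change in bond order that the two forming bonds have made, the share of its change in bond order that C4-C9 has made, the share of its change in bond order that C6-O8 has made and the synchronicity, all at the transition state. And the position of the saddle point along the path? The transition state is central in both members.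

Where does the step end? The reaction energy in electronic energy between the separate, relaxed molecules of the two sides at ωB97M-V/def2-TZVP//B3LYP-D3(BJ)/def2-SVP in the gas phase for the 2-furyl member, -30.1 kcal/mol, and that for the 4-pyridyl member, -29.8 kcal/mol, are about the same.

One more look at the barrier, from the method behind the geometries: the barrier in electronic energy above the separated molecules at B3LYP-D3(BJ)/def2-SVP in the gas phase for the 2-furyl member, 17.8 kcal/mol, and that for the 4-pyridyl member, 18.0 kcal/mol, are about the same.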